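`COC(=O)[CH:4]=[N+:9]=[N-:2].CN(C)[CH:8]=[CH2:6]`

A methyl ester group and one hydrogen sit on C4 of `COC(=O)[CH:4]=[N+:9]=[N-:2]`; C4 is doubly bonded to N9, which carries a formal positive charge, and N9 is doubly bonded to the terminal N2, which carries a formal negative charge. In `CN(C)[CH:8]=[CH2:6]` a dimethylamino group and one hydrogen sit on C8, and the double bond C8-C6 runs out to C6, a methylene end. The structure on the other side of the arrow is `COC(=O)[C@H:4]1[N:9]=[N:2][CH2:6][C@H:8]1N(C)C`. As drawn, from left to right, this step is a 1,3-dipolar cycloaddition of a diazo compound to an alkene.

The chain C4, N9, N2 meets the alkene at both of its ends. C4-C8 forms, joining the carbon that bears the ester group to the carbon that bears the dimethylamino group. N2-C6 forms in the same step, joining the terminal nitrogen to the methylene end. C4-N9 drops to a single bond, and C8-C6 drops to a single bond. N9-N2 is drawn as a double bond on both sides of the arrow, and the two formal charges of the drawn reactant are gone from the drawn product.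

New in the product is a five-membered ring of C4, N9, N2, C6 and C8, with a neutral nitrogen-nitrogen double bond inside it. C4 now bears the ester group and one hydrogen, C8 bears the dimethylamino group and one hydrogen, and C6 is a ring methylene. C4 and C8 are neighbouring stereocentres, each drawn with a defined configuration.

Counted from the separated molecules: electronic energies, gas phase, geometries from B3LYP-D3(BJ)/def2-SVP throughout. At B3LYP/def2-SVP this step's barrier is 25.9 kcal/mol, at B3LYP-D3(BJ)/def2-SVP 16.6 kcal/mol: a move by -9.3 kcal/mol. In its class, 633 steps computed alike, the same change comes to -8.4 kcal/mol in the median and to between -10.2 kcal/mol and -6.8 kcal/mol in eight of ten: this step lies inside that span. In eight of ten or more of these steps the class's median, added to the barrier at B3LYP/def2-SVP, gave the barrier at B3LYP-D3(BJ)/def2-SVP to within 1.8 kcal/mol: on a next step of the class computed alike allow for that much. Tried on this step: 17.5 kcal/mol expected, 16.6 kcal/mol found at B3LYP-D3(BJ)/def2-SVP: off by 0.9 kcal/mol, inside the allowance.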